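`[CH:5]1=[CH:6][CH2:2][S:1][CH:3]=[CH:8]1>>[CH:5](/[CH:6]=[CH2:2])=[CH:8]/[CH:3]=[S:1]`

`COC(=O)c1ccc([C:5]2=[CH:6][CH2:2][S:1][CH:3]=[CH:8]2)cc1>>COC(=O)c1ccc(/[C:5]([CH:6]=[CH2:2])=[CH:8]/[CH:3]=[S:1])cc1`

Taken from left to right as drawn, the one reaction is a six-electron ring opening of a 2H-thiopyran, in which the bond from sulfur to the saturated ring carbon breaks, to an open-chain thiocarbonyl compound with a cis middle double bond and so is the other.

One change between the two drawings: the hydrogen on C5 in the hydrogen member is a 4-(methoxycarbonyl)phenyl group in the 4-(methoxycarbonyl)phenyl member, attached to C5 through a phenyl carbon. Left-hand side of both members: a six-membered ring of S1, C2, C6, C5, C8 and C3, with C2 as the saturated ring carbon and double bonds at C6-C5 and C8-C3. Right-hand side of both: an open chain with the atom sequence C2, C6, C5, C8, C3, S1, a methylene end at C2 and a thiocarbonyl end at C3 and S1.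

Bonds now. S1-C2 breaks, and with it the ring is gone. C6-C5 drops to a single bond. C8-C3 drops to a single bond. C2-C6 rises to a double bond. C5-C8 rises to a double bond. S1-C3 rises to a double bond. Note for later: the right-hand side has no connection between atoms that were unconnected on the left.

Where the group sits: directly on C5, an atom of the changing bonds C6-C5 and C5-C8. On the left, C5 is the ring carbon two bonds from C2 and three from S1, the two ends of the broken bond. On the right, C5 is an inner carbon of the chain, with those same two bond counts.

A difference of 1.0 kcal/mol or less is too close to call; above that, the lower reaction energy is the more negative or less positive one; the reaction energies compared are electronic ones, from the single level B3LYP-D3(BJ)/def2-SVP; the structures of reactants and products were optimised once, in the gas phase, and both media use them; either member's reaction energy is a difference between the reactant and the product, each at its lowest located minimum: right-hand side less left-hand side.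

In the gas phase the hydrogen member shows a reaction energy of 12.9 kcal/mol, the 4-(methoxycarbonyl)phenyl member one of 14.7 kcal/mol, so that the hydrogen member lies 1.8 kcal/mol lower.

In a conductor-like polarizable continuum model of acetonitrile the reaction energy of the hydrogen member is 11.4 kcal/mol and that of the 4-(methoxycarbonyl)phenyl member 13.6 kcal/mol, so that the hydrogen member lies 2.2 kcal/mol lower.

On paper, the 4-(methoxycarbonyl)phenyl member's reaction forwards and the hydrogen member's backwards add up to an exchange, whose energy is the 4-(methoxycarbonyl)phenyl member's reaction energy less the hydrogen member's.

Between the gas phase and the conductor-like model of acetonitrile the shifts in reaction energy are -1.5 kcal/mol for the hydrogen member, -1.1 kcal/mol for the 4-(methoxycarbonyl)phenyl member; the difference was +1.8 kcal/mol and becomes +2.2 kcal/mol: a change of 0.4 kcal/mol.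

From 205 reactions of this class 222 pairs were formed and counted: one reaction energy shifts by 1.5 kcal/mol and a pair's difference by 0.6 kcal/mol (median sizes); in eight pairs out of ten the difference changes by 1.3 kcal/mol at most; 181 pairs can be ranked in the gas phase, and in the conductor-like model of acetonitrile the ranking is unchanged in 173, reversed in none and lost, as too close, in 8; that count includes this pair.

If the pair is a new one of this class, the difference in the gas phase is kept as the estimate in the conductor-like model of acetonitrile, with 1.3 kcal/mol either way covering eight cases out of ten; in 173 of the 181 ranked pairs the lower member stays the same; single reaction energies are shifted at least twice as much, 1.5 kcal/mol against 0.6 kcal/mol in the median; what is measured is the change of medium, not the error of the continuum model.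

The rule, applied to this pair, misses by 0.4 kcal/mol, within the 1.3 kcal/mol allowed; the hydrogen member stays the lower member, in the gas phase and in the conductor-like model of acetonitrile.

How often such an estimate holds was counted on some computed cases of the class; for further cases it may hold less often.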